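`CN(C)C(=O)[C:5]1=[CH:3][C@H:7]2[CH:9]=[CH:6][C@@H:10]1[CH2:8][CH2:4]2`

A dimethylamide group sits on C5, directly next to the bridgehead C10, and the other bridgehead, C7, is separated from C5 by C3: `CN(C)C(=O)[C:5]1=[CH:3][C@H:7]2[CH:9]=[CH:6][C@@H:10]1[CH2:8][CH2:4]2>>CN(C)C(=O)[c:5]1[cH:3][cH:7][cH:9][cH:6][cH:10]1.[CH2:8]=[CH2:4]`.

The step drawn here, read from left to right, is a retro-Diels-Alder loss of an alkene from a bicyclooctadiene to an arene.

The reactant holds a six-membered ring with two carbon-carbon double bonds, and a two-carbon bridge spans that ring. Going round the ring, the atoms are C5, C3, C7, C9, C6 and C10, and the double bonds are C3-C5 and C6-C9. C7 and C10 each carry one hydrogen and are the two ends of the bridge, which runs C10, C8, C4, C7, with C8 and C4 both methylene carbons. C3, C9 and C6 each carry one hydrogen, and C5 carries the amide carbon in place of a hydrogen. On the product side stand two molecules. One is a benzene ring made of those same six carbons, with the dimethylamide group on C5 and a hydrogen on each of the other five. The other is ethene, made of C8 and C4. C7-C4 breaks and C10-C8 breaks. C8-C4 rises to a double bond.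

A reaction energy is the difference between the separate, relaxed molecules of the two sides; only the level of the energy changes: the geometries are those of B3LYP-D3(BJ)/def2-SVP; the comparison is of electronic energies in the gas phase. The reaction energy of this step is -0.2 kcal/mol at B3LYP-D3(BJ)/def2-SVP, -6.7 kcal/mol at B3LYP-D3(BJ)/def2-TZVP; the shift is -6.5 kcal/mol. Over 149 counted steps of this class, the shift has its median at -6.1 kcal/mol; -6.6 kcal/mol to -5.8 kcal/mol holds eight of ten; this step is among those counted and lies inside that span. As to a further step of the class, take 6.1 kcal/mol off the value at B3LYP-D3(BJ)/def2-SVP, and the result estimates its reaction energy at B3LYP-D3(BJ)/def2-TZVP, allowing 0.5 kcal/mol, that span's farthest reach from its median; the margin is on the shift between the two levels alone, not on how accurate either level is. For this step the rule yields -0.2 kcal/mol less 6.1 kcal/mol, that is -6.3 kcal/mol, where B3LYP-D3(BJ)/def2-TZVP gives -6.7 kcal/mol; the difference, 0.4 kcal/mol, is inside the margin. With the geometries unchanged, a better level, ωB97M-V/def2-TZVP, gives this step a reaction energy of +2.9 kcal/mol. Whether the step is uphill or downhill therefore depends on the level.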